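`C[c:1]1[cH:4][cH:7]c(=O)o[cH:8]1.CS[C:9]#[C:3]C`

Two bonds have to be made, C7-C3 and C8-C9, in the step `C[c:1]1[cH:4][cH:7]c(=O)o[cH:8]1.CS[C:9]#[C:3]C>>CS[C:9]1=[C:3](C)[C@H:7]2C(=O)O[C@@H:8]1[C:1](C)=[CH:4]2`. The step drawn here, read from left to right, is a Diels-Alder reaction of a 2-pyrone with an alkyne. No bond has to break as drawn: what else changes is the place of the multiple bonds.

The molecule `C[c:1]1[cH:4][cH:7]c(=O)o[cH:8]1` is a six-membered ring that holds one oxygen and a carbonyl group, with a methyl group as its only substituent. The four carbons C8, C1, C4 and C7 form a chain within the ring, with C7 and C8 at its two ends. C4 and C1 are the two inner carbons of that chain. C8 carries a hydrogen and is bonded to the ring oxygen, C1 carries the methyl group, and C7 is bonded to the carbonyl carbon. Its partner `C[C:3]#[C:9]SC` has the triple bond C3-C9; C9 carries the methylthio group and C3 carries the methyl group. As drawn, C9 joins C8 and C3 joins C7, so the carbon with the sulfur ends up on the ring carbon next to oxygen.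

In the product `CS[C:9]1=[C:3](C)[C@@H:7]2[CH:4]=[C:1](C)[C@H:8]1OC2=O`, C7-C4 drops to a single bond, C1-C8 drops to a single bond, C4-C1 rises to a double bond, and C3-C9 is drawn as a double bond in place of the triple one. C7 and C8 remain joined through the carbonyl carbon and the ring oxygen.

The path can now be followed from the reactant end. For the numbers along it, energies are given in electronic energy at B3LYP-D3(BJ)/def2-SVP in the gas phase, unless something else is named, and a barrier is counted from the complex of the two partners. Likewise, the bond orders are of Wiberg's kind, in the IAO basis. The pairs to watch are C7 with C3 and C8 with C9. 25% into the stretch of the path in which the bonds change, the electronic energy at B3LYP-D3(BJ)/def2-SVP in the gas phase stands at 24.1 kcal/mol above the complex of the two partners; C7-C3 is 2.48 Å long (bond order 0.15), C8-C9 is 2.33 Å long (0.20).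

Where does the transition state lie? The transition state lies at 39% of the stretch of the path in which the bonds change.

How high is the barrier? The calculation finds a barrier in electronic energy above the complex of the two partners at B3LYP-D3(BJ)/def2-SVP in the gas phase that comes to 26.3 kcal/mol. Beside it stands a barrier in electronic energy above the complex of the two partners at ωB97M-V/def2-TZVP//B3LYP-D3(BJ)/def2-SVP in the gas phase that comes to 28.6 kcal/mol.

How far have the forming bonds come at the transition state? The two forming bonds have made 33% of their change in bond order at the transition state, on average: by that measure (under 40% early, over 60% late) it is early; where it lies on the way, in per cent of the stretch, is another measure. Along the path the bonds change in one stage.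

The same two pairs, C7 with C3 and C8 with C9, come back into view towards the close of the stretch. 96% into the stretch of the path in which the bonds change, the electronic energy at B3LYP-D3(BJ)/def2-SVP in the gas phase stands at 13.5 kcal/mol below the complex of the two partners; C7-C3 is 1.66 Å long (bond order 0.88), C8-C9 is 1.57 Å long (0.94). At 96% of that stretch the path is not yet at its end: the energy there lies 14.8 kcal/mol above the minimum at the product end of the path. The step carries a reaction energy of -28.3 kcal/mol in electronic energy between the minima at the two ends of the path at B3LYP-D3(BJ)/def2-SVP in the gas phase.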